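Notes to self on this fragmentation, starting from what is drawn. The reactant is `C=[C:7]([NH:9]C)[CH:1](N)[CH:3]=[CH2:2]`. C1 is a carbon bearing four different things: an amino group, its own hydrogen, the vinyl group made of C3 and C2, and C7. C7 carries a terminal methylene group and the nitrogen N9. N9 in turn carries a methyl group and the hydrogen H9. The products are `N/[CH:1]=[CH:3]\[CH3:2]` and `C=[C:7]=[N:9]C`.

Reading the two sides against each other gives the bond changes. C2-H9 forms. N9-H9 breaks. C7-C1 breaks, and this is what splits the molecule into two. C1-C3 rises to a double bond, C2-C3 drops to a single bond, and N9-C7 rises to a double bond. The reacting atoms H9, N9, C7, C1, C3 and C2 close a ring of six atoms at the transition state.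

Now what one would expect from the structures alone. The forecaster reasoned that the amino group on C1 should help the new double bond there, and that the methyl group on N9 should help the departing fragment. It reasoned that a cumulated product and a broken carbon-carbon bond would still cost energy, so the barrier was expected to lie below that of an all-hydrocarbon analogue. For the hydrogen, the forecaster thought that N9-H9 would loosen before C2-H9 becomes established. The forecaster pictured the hydrogen shift and the C7-C1 rupture as staggered, so the path should look like two stages. The forecaster judged that the transition state would sit midway between the two ends.

Conventions before any number: energies are given in electronic energy at B3LYP-D3(BJ)/def2-SVP in the gas phase, unless something else is named, and a barrier is counted from the minimum at the reactant end of the path. Also, the bond orders are of Wiberg's kind, in the IAO basis.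

Walking the path from the reactant end, look at where H9 stands relative to N9 and C2, and at the length of C7-C1. Near the start, 3% into the stretch of the path in which the bonds change, the electronic energy at B3LYP-D3(BJ)/def2-SVP in the gas phase stands at 22.3 kcal/mol above the minimum at the reactant end of the path; C2-H9 is 1.93 Å long (bond order 0.05), N9-H9 is 1.02 Å long (0.85), C7-C1 is 1.68 Å long (0.86).

Next thing to check is the middle of the stretch, with the same three bonds in view. There, 50% into that stretch the energy stands at 56.8 kcal/mol; C2-H9 is 1.39 Å long (bond order 0.43), N9-H9 is 1.31 Å long (0.46), C7-C1 is 2.09 Å long (0.40).

Where is the top? The calculation says that the transition state comes at 51% of the stretch of the path in which the bonds change. On the position of the transition state: the blind forecast that the transition state would be central holds: judged by how far the bond changes have come, the transition state is central.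

How do the two bonds to H9 compare at that point? According to the calculation, N9-H9 and C2-H9 are about equally far along at the transition state. On the sequence of these two bonds: the blind forecast that N9-H9 would change before C2-H9 along the path stays open: the calculation does not settle it.

On the shape of the path: the forecast that the path would run in two stages does not hold: the path has a single stage.

Finally, how high is it? The calculation gives a barrier of 57.1 kcal/mol in electronic energy above the minimum at the reactant end of the path at B3LYP-D3(BJ)/def2-SVP in the gas phase. With the second functional on the same geometry it gives a barrier of 63.8 kcal/mol in electronic energy above the minimum at the reactant end of the path at ωB97M-V/def2-TZVP//B3LYP-D3(BJ)/def2-SVP in the gas phase. On the height: the blind forecast of 40.0 kcal/mol for the barrier in electronic energy above the minimum at the reactant end of the path at B3LYP-D3(BJ)/def2-SVP in the gas phase came out 17.1 kcal/mol too low.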